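I start with the ring of atoms in which the bonds change, and for that I need the step in front of me: `c1ccc([CH:6]=[N+:3]=[N-:4])cc1.C/[CH:5]=[CH:2]\C=O>>C[C@H:5]1[C@@H:6](c2ccccc2)[N:3]=[N:4][C@H:2]1C=O`. At the saddle point the reacting atoms form a ring of five atoms: C6, N3, N4, C2 and C5.

Now I read the structures. C6 carries the phenyl ring. N3 stands between C6 and N4. C5 carries the methyl group, and C2 carries the aldehyde group. Two bonds form: C6-C5 and N4-C2. C6-N3 drops to a single bond. C5-C2 drops to a single bond as well. The step drawn here, read from left to right, is a 1,3-dipolar cycloaddition of a diazo compound to an alkene. At the saddle point the carbonyl group on C2 is s-cis: its oxygen is on the same side of its bond to C2 as the double bond C5-C2.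

I fix the geometry next. The saddle point and the minima on both sides were optimised at B3LYP-D3(BJ)/def2-SVP. M06-2X/def2-TZVP and ωB97M-V/def2-TZVP are single points on those geometries. Two questions are open. Which way does the barrier shift at each of these levels, and by how much? How high is it then at each one?

I settle the convention now: energies are given in electronic energy at B3LYP-D3(BJ)/def2-SVP in the gas phase and a barrier is counted from the separated molecules, unless something else is named.

I take the shifts one level at a time, starting with M06-2X/def2-TZVP. In the calculation, from B3LYP-D3(BJ)/def2-SVP to M06-2X/def2-TZVP//B3LYP-D3(BJ)/def2-SVP the barrier, counted from the separated molecules, rises by 5.3 kcal/mol; both barriers are in electronic energy in the gas phase. I move on to the remaining level, ωB97M-V/def2-TZVP. Here, from B3LYP-D3(BJ)/def2-SVP to ωB97M-V/def2-TZVP//B3LYP-D3(BJ)/def2-SVP the barrier, counted from the separated molecules, rises by 3.5 kcal/mol; both barriers are in electronic energy in the gas phase.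

That settles the shifts. Now I want the barriers themselves, level by level. With the saddle point and the minima on both sides kept as optimised at B3LYP-D3(BJ)/def2-SVP, the barrier in electronic energy above the separated molecules in the gas phase comes to 7.1 kcal/mol at B3LYP-D3(BJ)/def2-SVP, 12.4 kcal/mol at M06-2X/def2-TZVP and 10.6 kcal/mol at ωB97M-V/def2-TZVP.

One question remains: what separates the two sides of the arrow in energy? I keep the same order of levels. The calculation gives a reaction energy of -23.3 kcal/mol in electronic energy between the separate, relaxed molecules of the two sides at B3LYP-D3(BJ)/def2-SVP in the gas phase. Next comes a reaction energy of -28.0 kcal/mol in electronic energy between the separate, relaxed molecules of the two sides at M06-2X/def2-TZVP//B3LYP-D3(BJ)/def2-SVP in the gas phase. I close with a reaction energy of -32.6 kcal/mol in electronic energy between the separate, relaxed molecules of the two sides at ωB97M-V/def2-TZVP//B3LYP-D3(BJ)/def2-SVP in the gas phase.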